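The forecaster saw the drawn structures and the bonds that change, and it saw no number of the calculation. The reaction as drawn is `[C:2]1(N)CCc2c(ccc[c:1]12)C(O)=O.[CH:7](=[CH2:6])S(=O)(c1ccccc1)=O>>c12CC[C@:2](N)([c:1]1cccc2C(O)=O)[CH2:6][CH:7]S(=O)(=O)c1ccccc1`. The drawing shows an attack of a carbon radical on an alkene that bears an acceptor group. The substrate has a five-membered ring fused to a benzene ring, and that benzene ring bears a carboxylic acid group. C2 bears the amino group and is bonded to C1 of the benzene ring. In the phenyl vinyl sulfone, C7 bears the sulfonyl group and C6 is the terminal carbon. C2-C6 is the new bond, and C6-C7 turns into a single bond in the product, where the radical centre is drawn at C7.

The forecaster reasoned that C2 would be a stabilised radical, with the amino lone pair donating into the singly occupied orbital and the spin spreading into the ring. It reasoned that this radical would be strongly nucleophilic and that the sulfonyl group would make the alkene electron-poor. That polar match should lower the barrier. The forecaster argued that the stabilisation of the substrate radical would be partly lost on addition. The sulfonyl group should give the product radical some stabilisation, and the forecaster judged the step moderately exothermic. C2 would also become a quaternary centre at some cost, though attack at the terminal carbon should limit that cost. The forecaster reasoned that the loss of soft vibrational entropy in a more ordered transition state would add to the free energy. It concluded with a single figure for the free energy barrier. It reasoned that the stabilised radical and the moderate exothermicity should give a fairly early transition state with a long C2-C6 distance, but the first of these reasons is mistaken, as stabilising the starting radical favours a later transition state.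

The source of both geometries and energies is OrbMol v2, which is a neural network potential. In what follows, barriers start from the two partners' complex, in gas-phase free energy (Grimme's treatment of low modes, 1 atm and 298 K). How high is the climb? This step has a 15.1 kcal/mol barrier. The blind forecast of 11.0 kcal/mol for the barrier lay 4.1 kcal/mol too low. The energy balance of the step is a 1.1 kcal/mol reaction energy from start to end of the path. At this level, and measured from that start, the guess of a moderately exothermic step did not hold. One arrangement and conformer of the partners was followed, and a lower one is not ruled out.

Now the geometry, beginning with the alkene bond. The calculation assigns it a C6-C7 distance of 1.32 Å at the start of the path, a C6-C7 distance of 1.38 Å in the transition structure and a C6-C7 distance of 1.48 Å at the product end. The bond from the radical carbon into the benzene ring shows C2-C1 measuring 1.40 Å in the path's first minimum, a C2-C1 distance of 1.47 Å at the saddle and a C2-C1 distance of 1.52 Å at the path's end. The new bond is the remaining question. The optimised structures have C2-C6 measuring 1.55 Å at the path's end and a C2-C6 distance of 2.08 Å at the saddle. The guess of 2.27 Å for C2-C6 turned out 0.19 Å too long. The potential approximates ωB97M-V/def2-TZVPD.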